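`C[C:1]#[N+:10][C-:8](c1c(F)c(F)c(F)c(F)c1F)[CH:6]=[C:4](C)[CH3:5]`

Take the two bonds at stake, H5-C1 and H5-C5, and find them in this reaction: `C[C:1]#[N+:10][C-:8](c1c(F)c(F)c(F)c(F)c1F)[CH:6]=[C:4](C)[CH3:5]>>C/[CH:1]=[N:10]/[C:8](c1c(F)c(F)c(F)c(F)c1F)=[CH:6]\[C:4](C)=[CH2:5]`. As drawn, from left to right, this step is a [1,6] shift of hydrogen from a methyl group, cis to the dipole on the far carbon of the vinyl group, to the nitrile carbon of a C-vinyl nitrile ylide, giving a 2-azatriene.

What do you have in the reactant? Start at C1, which carries a methyl group and is triple-bonded to N10. N10 bears the formal positive charge and is joined by a single bond to C8, which bears the formal negative charge. What else sits on C8? You find a pentafluorophenyl ring and C6, a carbon with one hydrogen. C6 is double-bonded to C4, and C4 carries two methyl groups. One of those is C5, the carbon that holds H5.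

How far apart are the two ends? Count along the chain from C5 through C4, C6, C8 and N10 to C1, and you reach six atoms. H5-C5 breaks and H5-C1 forms at the two ends of that chain.

What is new in the product? C1 now bears the former H5 beside its methyl group, and its carbon-nitrogen bond is drawn double. C5-C4 rises to a double bond, which turns C5 into a methylene end. C6-C8 rises to a double bond, and C4-C6 drops to a single bond. You will find no formal charge on N10 or C8.

On geometries from B3LYP-D3(BJ)/def2-SVP throughout: electronic energies in the gas phase, with barriers from the reactant at its lowest located minimum. This step's barrier reads 12.9 kcal/mol at B3LYP/def2-SVP and 12.2 kcal/mol at B3LYP-D3(BJ)/def2-SVP, a move by -0.7 kcal/mol. Its class, 166 steps computed alike, has a median of -1.9 kcal/mol for that change, with eight of ten from -3.2 kcal/mol to -0.7 kcal/mol: this step lies at the upper edge of that span. For a next step computed alike expect the barrier at B3LYP-D3(BJ)/def2-SVP within 1.3 kcal/mol of its barrier at B3LYP/def2-SVP plus the class's median: of the steps counted, eight of ten or more bear that out. If nothing is added, this step's barrier at B3LYP/def2-SVP is 0.7 kcal/mol off the one at B3LYP-D3(BJ)/def2-SVP; the sum comes to 11.0 kcal/mol with the median, 1.2 kcal/mol away: within the allowance; on this step the median added makes the miss larger, not smaller. This step belongs to the 166 steps counted.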